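`N#CC[N:4]=[N+:5]=[N-:3].Br[C:1]#[CH:8]`

Two bonds have to be made, N4-C1 and N3-C8, and three existing bonds, N4-N5, N5-N3 and C1-C8, have to change in `N#CC[N:4]=[N+:5]=[N-:3].Br[C:1]#[CH:8]>>N#CC[n:4]1[n:5][n:3][cH:8][c:1]1Br`. The step drawn here, read from left to right, is a 1,3-dipolar cycloaddition of an azide to an alkyne. No bond breaks outright as drawn, and every atom of both molecules ends up in the product. The azide is `N#CC[N:4]=[N+:5]=[N-:3]`: a chain of three nitrogens, N4, N5 and N3, with N4 bonded to a methylene carbon that carries the cyano group. As drawn, N4-N5 and N5-N3 are both double bonds, N5 bears a formal positive charge and N3 a formal negative charge. The cyano group stands outside the bond changes, and none of its atoms has a label. The alkyne is `[CH:8]#[C:1]Br`: C1 and C8 are joined by a triple bond, C1 carries the bromine and C8 carries the hydrogen. Neither molecule holds a ring as drawn. The two ends of the azide chain bond to the two ends of the alkyne: N4 bonds to C1, and N3 bonds to C8. The nitrogen that holds the methylene carbon is thus paired with the alkyne carbon that holds the bromine. The reacting atoms are N4, N5, N3, C8 and C1, and at the transition state they form a ring of five atoms. What is new in the product `N#CC[n:4]1[n:5][n:3][cH:8][c:1]1Br` is a five-membered triazole ring, closed by N4-C1 and N3-C8. The former triple bond C1-C8 and the azide bonds N4-N5 and N5-N3 are now bonds of that ring, and the product is drawn with no formal charges. In the ring, N4 bears the methylene carbon, C1 the bromine and C8 the hydrogen. Counted from the separated molecules; in this class two molecules meet at the saddle point; all at B3LYP-D3(BJ)/def2-SVP, geometries and harmonic frequencies too, as ideal gases at 298.15 K and 1 atm each. The Gibbs free energy of activation is the electronic barrier plus the changes in zero-point energy and thermal enthalpy, plus the entropy term, which is minus the temperature times the change in entropy. In electronic energy 13.1 kcal/mol, in free energy 24.3 kcal/mol: this reaction's correction comes to +11.2 kcal/mol. Two molecules become one unit at the saddle point, so free motion turns into vibration: the entropy term alone comes to +11.3 kcal/mol. Four in five of 132 counted reactions of the class show a correction from +11.5 kcal/mol to +14.1 kcal/mol, median +12.4 kcal/mol; here it lies under that range. What to try on a further reaction of the class: add 12.4 kcal/mol, allow a margin of 1.7 kcal/mol; at least four cases in five stayed inside that. 13.1 kcal/mol plus 12.4 kcal/mol makes 25.5 kcal/mol; computed: 24.3 kcal/mol; the gap, 1.2 kcal/mol, lies inside the margin; the margin is the longer of that range's two sides from the median, so a reaction beyond the end nearer the median can still lie inside it.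

How often such an estimate holds was counted on some computed cases of the class; for further cases it may hold less often.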